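`CO[C:2]1=[C:3](c2ncco2)[CH2:8][S:5](=O)(=O)[CH2:9]1>>CO[C:2]([C:3](c1ncco1)=[CH2:8])=[CH2:9].O=[S:5]=O`

`CO[C:2]1=[C:3](OC(C)C)[CH2:8][S:5](=O)(=O)[CH2:9]1>>CO[C:2]([C:3](OC(C)C)=[CH2:8])=[CH2:9].O=[S:5]=O`

Taken from left to right as drawn, the one reaction is a cheletropic loss of sulfur dioxide from a 3-sulfolene to a diene and so is the other.

In both the oxazol-2-yl member and the isopropoxy member, the left-hand side is one molecule: a five-membered ring of C2, C3, C8, S5 and C9. S5 carries two oxygens, C2 carries a methoxy group, and C3-C2 is drawn as the ring's double bond. C8 and C9 are methylene carbons, each bonded to S5. In both members, the right-hand side is two molecules: an open-chain diene and sulfur dioxide, which holds S5 and its two oxygens. C8-S5 and C9-S5 are gone, so the ring is open. C8-C3 rises to a double bond, C2-C9 rises to a double bond, and C3-C2 drops to a single bond. The diene's chain runs C9, C2, C3, C8, with a methylene end at C9 and another at C8. The one changed group stands on C3. The oxazol-2-yl member has an oxazole ring there, joined through the carbon between its ring oxygen and ring nitrogen; the isopropoxy member has an oxygen bearing an isopropyl group. On the left-hand side, this group sits on a ring carbon whose bonds change, next to C2 and C8. On the right-hand side, it sits on the same atom, an inner carbon of the diene.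

Lower means further towards the negative; at 1.0 kcal/mol or less apart, two reaction energies are too close to call; at neither level is a structure relaxed again: reactants and products stand as optimised at B3LYP-D3(BJ)/def2-SVP; gas phase and electronic energy are common to the four reaction energies; for both members the reaction energy is taken between the separate, relaxed molecules of the two sides, right-hand side less left-hand side.

The reaction energies at M06-2X/def2-TZVP are 14.4 kcal/mol (the oxazol-2-yl member) and 10.2 kcal/mol (the isopropoxy member): a difference of 4.2 kcal/mol, and the isopropoxy member lies lower.

At ωB97M-V/def2-TZVP, 15.6 kcal/mol is computed as the reaction energy of the oxazol-2-yl member, 11.2 kcal/mol as that of the isopropoxy member; the isopropoxy member's reaction energy is the lower of the two, by 4.4 kcal/mol.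

On paper, the isopropoxy member's reaction forwards and the oxazol-2-yl member's backwards add up to an exchange, whose energy is the isopropoxy member's reaction energy less the oxazol-2-yl member's.

On going from M06-2X/def2-TZVP to ωB97M-V/def2-TZVP the reaction energy of the oxazol-2-yl member shifts by +1.2 kcal/mol, the one of the isopropoxy member by +1.0 kcal/mol; the difference was -4.2 kcal/mol and becomes -4.4 kcal/mol: a change of 0.2 kcal/mol.

Within the class (397 counted pairs from 293 reactions), a pair's difference changes by a median of 0.2 kcal/mol, against 0.9 kcal/mol for a reaction energy alone, both as sizes; in eight pairs out of ten the change is 0.5 kcal/mol or less; ranking is possible at M06-2X/def2-TZVP for 300 pairs: at ωB97M-V/def2-TZVP the ranking comes out the same in 285, opposite in none, too close to call in 15; this pair is part of that count.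

Given a further pair from this class, estimate the difference at ωB97M-V/def2-TZVP by the one at M06-2X/def2-TZVP; eight times out of ten the two lie within 0.5 kcal/mol; of the 300 ranked pairs the ranking survives in 285; the 0.2 kcal/mol of a difference compares with 0.9 kcal/mol for a reaction energy on its own: at least double; what is measured is the change of level, not the error of either level.

Held against that rule, this pair's difference changes by 0.2 kcal/mol, within the rule's 0.5 kcal/mol; the ranking is the same both times: the isopropoxy member lies lower at M06-2X/def2-TZVP and at ωB97M-V/def2-TZVP.

How often such an estimate holds was counted on some computed cases of the class; for further cases it may hold less often.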